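We begin with what the forecaster could see: the drawn structures and the list of bonds that change. It could see no number from the calculation. Let us put the same drawing on our board: `C(O)[C@H]([C@H]([C@@H]1O[C:7](SCC)[CH:4]=[CH:5][C@H]1NC(C)=O)O)O.N#C[CH:6]=[CH2:1]>>C([CH:6][CH2:1][C@@:7]1(SCC)O[C@H]([C@H](NC(C)=O)[CH:5]=[CH:4]1)[C@H](O)[C@H](O)CO)#N`.

Reading the left side, C7 carries the ethylthio sulfur and the ring oxygen, and it is joined to C4. C4 and C5 are drawn as a double bond on both sides, and C7-C4 is drawn as a single bond on both sides. The acetamido group and the side chain with its three hydroxyl groups stand on the two ring carbons between C5 and the ring oxygen, and the drawing leaves them unchanged. On the right side, the acrylonitrile has its cyano group on C6, and C1 is the methylene end. C7-C1 forms, and C1-C6, drawn double in the acrylonitrile, drops to a single bond. In the product C7 carries the sulfur, the ring oxygen, C4 and C1, and the unpaired electron is drawn on C6 beside the cyano group.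

In kind, the step is an addition of a carbon radical to an alkene that bears an acceptor group.

How hard should this be? The forecaster reasoned that the ring oxygen, the sulfur and the neighbouring double bond would all stabilise the radical at C7. It reasoned that the lone pairs would also make the radical nucleophilic and give polar help toward the acrylonitrile. The forecaster argued that addition would give up all of that stabilisation, and that the driving force would be weak. A stabilised radical with a weak driving force should have a noticeably higher barrier than a simple alkyl radical. The forecaster assumed that tightening the partners into an ordered arrangement would add a limited penalty in free energy. It expected a somewhat later transition state, with a forming bond shorter than in early additions of reactive radicals.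

Now we leave the forecast and turn to the calculation. Energies are gas-phase free energy (Grimme's treatment of low modes, 298 K, 1 atm), measured from the complex of both partners. The source of both geometries and energies is a neural network potential named OrbMol v2.

How high is the step? It comes out at a barrier of 16.8 kcal/mol. The blind guess of 13.0 kcal/mol for the barrier ended up 3.8 kcal/mol too low. Across the step we have a reaction energy of -4.7 kcal/mol from one end of the path to the other. A single conformer and arrangement of the partners was followed, and a lower one may exist.

Next we go to the board and compare the structures bond by bond. On the acrylonitrile side we find a C1-C6 separation of 1.33 Å at the reactant end of the path, C1-C6 at 1.37 Å at the saddle and C1-C6 at 1.50 Å at the product end. In the ring, the bond from the radical carbon to its neighbour shows C7-C4 measuring 1.39 Å at the start of the path, C7-C4 at 1.45 Å at the transition state and C7-C4 at 1.50 Å at the product end of the path. Its partner in the ring, the double bond, shows C4-C5 measuring 1.37 Å at the start of the path, C4-C5 at 1.33 Å in the transition state and C4-C5 at 1.32 Å at the product end.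

That leaves the new bond. The product has a C7-C1 distance of 1.54 Å at the end of the path. The saddle point has C7-C1 measuring 2.11 Å at the saddle. The forecast of 2.22 Å for C7-C1 came out 0.11 Å too long. The potential was fitted to ωB97M-V in def2-TZVPD.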